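The discussion opens at the bonds of this step: `[Au+:5]<-1(<-[C:2](c2c([NH2:3])ncc(n2)-c2c(cc(-c3ccccc3S(=O)(=O)N)cc2)F)#[C:1]1C)<-[P:4](C(C)C)(C(C)C)C(C)C>>[Au:5](<-[P:4](C(C)C)(C(C)C)C(C)C)[C:2]1=[C:1]([NH2+:3]c2ncc(nc21)-c1ccc(-c2c(cccc2)S(N)(=O)=O)cc1F)C`. In the drawing C1-N3 forms, and Au5-C1 breaks. What happens here is the closure of a five-membered ring by a neighbouring heteroatom on a gold-bound alkyne. In the starting complex Au5 carries triisopropylphosphine. Au5 also holds the alkyne C2-C1 side-on, with a methyl group on C1 and a pyrazine ring on C2. OrbMol v2 (a neural network potential) provided the energies and geometries. The amino nitrogen N3 sits on the ring carbon next to the one that bears C2, and the pyrazine also carries a fluorophenyl group with a sulfonamide-substituted phenyl ring attached.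

The forecaster had the structures, the type of step, the method and a remark on the start, and no number. The forecaster took triisopropylphosphine as a strong donor that tempered the acidity of the metal yet supported the linear product held at C2 and P4, with its bulk too remote from the reacting alkyne to hinder the closure. It judged N3 a weak nucleophile, its electrons spread into an electron-poor diazine ring that the fluoroaryl substituent drained further. It also thought the geometry awkward, the endo closure forcing N3 onto C1 at a poor angle while the tether bent the alkyne. The methyl on C1 seemed a mild help, placing positive charge there and urging the metal toward C2, at some cost in crowding. With nothing in the gas phase to carry off the proton, the forecaster reasoned, the product kept an acidic, tetrahedral, ammonium-like N3 cut off from the ring, and this offset much of the gain from the new sigma bonds and the strong metal-vinyl bond. It therefore anticipated a moderately high barrier and a slightly uphill step, and from that a fairly late saddle point, with the bond between C1 and N3 well formed yet unfinished and the bond between Au5 and C1 stretched as the metal slid onto C2.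

The path itself begins with the forming and the breaking bond. C1-N3 goes from 2.28 Å at the saddle point to 1.53 Å in the second minimum. The guess for C1-N3 at the transition state, 1.90 Å, lay 0.38 Å too short. In the first minimum Au5-C1 is 2.33 Å, at the transition state 2.91 Å, in the second minimum 3.16 Å. The guess for Au5-C1 in the transition structure, 2.75 Å, turned out 0.16 Å too short. The account continues around the metal and along the alkyne. In the first minimum Au5-C2 is 2.29 Å, at the transition state 2.11 Å, in the second minimum 2.07 Å. C2-C1 moves from 1.22 Å in the first minimum to 1.26 Å in the transition structure and to 1.33 Å in the second minimum. In the first minimum the angle Au5-C2-C1 is 76°, at the transition state 117°, in the second minimum 135°. The angle P4-Au5-C2 is 171° both at the transition state and in the second minimum. Energies come last in this account. OrbMol v2 imitates ωB97M-V/def2-TZVPD; a small network taught at this level on like steps corrected its electronic energies. Zero-point energy is left out of the electronic energies. The zero is the first minimum, in gas-phase electronic energy. The closure passes over a barrier of 19.5 kcal/mol. The barrier rests on a single starting conformer. The guess for the barrier, 21.0 kcal/mol, lay 1.5 kcal/mol too high. The second minimum sits 1.6 kcal/mol above the first. The forecast of 5.0 kcal/mol for the end minus the start lay 3.4 kcal/mol too high. The system is a cation with one charge, treated without a counterion. Only this step of the cycle was computed.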